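`Clc1ccc([C@@H:1]2[CH:7]=[CH:9][O:8]2)cc1`

Which bonds have to be made and broken among C1, C7, C9 and O8 in this reaction: `Clc1ccc([C@@H:1]2[CH:7]=[CH:9][O:8]2)cc1>>Clc1ccc(/[CH:1]=[CH:7]/[CH:9]=[O:8])cc1`? As drawn, from left to right, this step is a four-electron ring opening of a 2H-oxete.

Look at the left side with me. You have a four-membered ring, closed by C1, C7, C9 and O8. What does each ring atom carry? C1 is the saturated ring carbon: it bears one hydrogen and a para-chlorophenyl group, it is bonded to O8 and to C7, and it is the one stereocentre in the drawing. C7 and C9 are joined by the double bond of the ring, and each of them carries one hydrogen. O8 bridges C9 and C1, with a single bond to each. Is there any substituent on C7 or C9 beyond hydrogen? None is drawn: the aryl group on C1 is the sole substituent of the ring.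

Now take the bonds in turn. What has to break? O8-C1 breaks, and with it the ring opens. What has to be made? No new link appears between atoms that were apart; the other three changes fall on bonds already present. O8-C9 rises to a double bond. C7-C1 rises to a double bond. C9-C7 drops to a single bond.

So what do you hold on the right? An open chain with an aldehyde end: C9 now bears its hydrogen and a carbonyl oxygen, and the new double bond between C1 and C7 has the aryl group and C9 drawn trans across it. The stereocentre at C1 is gone.

Both barriers are electronic energies in the gas phase, counted from the reactant at its lowest located minimum, on geometries from B3LYP-D3(BJ)/def2-SVP. 16.3 kcal/mol at B3LYP-D3(BJ)/def2-SVP, 14.2 kcal/mol at B3LYP-D3(BJ)/def2-TZVP: this step's barrier moves by -2.1 kcal/mol between the two. Among the 206 steps of its class computed alike the median move is -1.8 kcal/mol; between -2.4 kcal/mol and -1.3 kcal/mol lie eight of ten: this step lies inside that span. A next step of this class computed alike: its barrier at B3LYP-D3(BJ)/def2-SVP plus the class's median, give or take 0.6 kcal/mol, is what to expect at B3LYP-D3(BJ)/def2-TZVP: it held in eight of ten or more of these steps. For this step the sum is 14.5 kcal/mol and the barrier at B3LYP-D3(BJ)/def2-TZVP 14.2 kcal/mol: 0.3 kcal/mol apart, within the allowance.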